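In `N#Cc1cccc([C@@H:9]2[CH2:3][C:7](=O)[O:6]2)c1>>N#Cc1cccc([CH:9]=[O:6])c1.O=[C:7]=[CH2:3]`, C9 carries one hydrogen and a benzene ring with a cyano group in the meta position, its neighbour C3 is a methylene carbon with two hydrogens, and C7 carries an exocyclic carbonyl oxygen. As drawn, from left to right, this step is a [2+2] cycloreversion of a beta-lactone to a ketene and a carbonyl compound.

The reactant `N#Cc1cccc([C@@H:9]2[CH2:3][C:7](=O)[O:6]2)c1` is one molecule with a four-membered ring, whose members in sequence are C9, C3, C7 and O6. O6 is the ring oxygen of the ester link, and C7 is the carbonyl carbon of that link. C9 is the one stereocentre drawn, and its four substituents are the hydrogen, the benzene ring, C3 and O6. The benzene ring is bonded directly to C9, and the cyano group stands on that benzene ring, outside the four-membered ring. C3 and C7 carry no substituent beyond the two hydrogens on C3 and the exocyclic oxygen on C7.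

Two bonds break, and they are opposite sides of the four-membered ring: C3-C9 and O6-C7. The other two sides remain, and each gains an order: C3-C7 rises to a double bond, and C9-O6 rises to a double bond. One molecule thus gives two. In `N#Cc1cccc([CH:9]=[O:6])c1`, an aromatic aldehyde, C9 now bears a double bond to O6 and is no longer a stereocentre. In `[CH2:3]=[C:7]=O`, ketene, C7 now bears two double bonds, one to C3 and one to the oxygen that it carried from the start. No hydrogen changes its carbon, and the benzene ring and cyano group take part in none of these bond changes.

Geometries from B3LYP-D3(BJ)/def2-SVP; on them electronic energies in the gas phase, barriers from the reactant at its lowest located minimum. -0.1 kcal/mol: by so much this step's barrier moves from B3LYP/def2-SVP, 47.3 kcal/mol, to B3LYP-D3(BJ)/def2-SVP, 47.2 kcal/mol. Of its class 161 steps are computed alike: for them that move has a median of -0.6 kcal/mol, and eight of ten lie between -1.1 kcal/mol and 0.0 kcal/mol: this step lies inside that span. Add the class's median to a barrier at B3LYP/def2-SVP: in eight of ten or more of these steps the sum lay within 0.6 kcal/mol of the barrier at B3LYP-D3(BJ)/def2-SVP; on a next step of the class allow for as much. Held against this step: the sum, 46.7 kcal/mol, lies 0.5 kcal/mol from the barrier at B3LYP-D3(BJ)/def2-SVP, 47.2 kcal/mol: inside the allowance. This step's barrier is better taken from ωB97M-V/def2-TZVP, which on the same geometries gives 54.3 kcal/mol.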